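`Br/[C:1](=[CH:5]\COC[CH:4]=[CH2:8])[CH:3]=[CH2:9]`

Start with what hangs on the reacting carbons. C1 carries the bromine and sits next to C5, which carries a methylene group; that methylene leads through the ether oxygen and a second methylene to C4. C4 bears one hydrogen and the terminal carbon C8, and C3, on the other side of C1, ends in the terminal carbon C9. So C9, C3, C1 and C5 make a diene with bromine on an inner carbon, and C4 and C8 make a terminal alkene at the end of the allyl ether arm.

The step as drawn is `Br/[C:1](=[CH:5]\COC[CH:4]=[CH2:8])[CH:3]=[CH2:9]>>Br[C:1]1=[CH:3][CH2:9][CH2:8][C@@H:4]2COC[C@@H:5]21`.

As drawn, from left to right, this step is an intramolecular Diels-Alder reaction.

Two bonds form, C5-C4 and C9-C8. C5-C1, C3-C9 and C4-C8 each drop to a single bond, and C1-C3 rises to a double bond. The bromine stays on C1. The drawn product has a six-membered carbon ring fused to a five-membered ring that holds the oxygen.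

The forecaster judged that nothing would strongly activate either reacting part. It expected a barrier in the usual range for unactivated partners, eased somewhat by the tether. The forecaster reasoned that the direct link through the tether should bring C5 and C4 together first. C9-C8 would have to close across the longer span, and it would trail C5-C4. The new bonds should be partly formed at the transition state, so the forecaster concluded that it should lie roughly central. A single event with no intermediate was expected, so the path should run in one stage.

Now the path itself, from the reactant end. In the calculation the ring fusion at the saddle point is cis. What follows is electronic energy at B3LYP-D3(BJ)/def2-SVP in the gas phase, with each barrier counted from the minimum at the reactant end of the path, wherever nothing else is named. By bond order is meant the Wiberg bond order in the IAO basis, by charge the IAO charge.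

In the calculation, the distances to look at are C5-C4 and C9-C8: the point at 2% of the stretch of the path in which the bonds change has an electronic energy at B3LYP-D3(BJ)/def2-SVP in the gas phase of 9.2 kcal/mol above the minimum at the reactant end of the path, with 2.67 Å for C5-C4 (bond order 0.05), 2.72 Å for C9-C8 (0.06).

Where does the transition state lie on this stretch? The transition state is reached at 44% of the stretch of the path in which the bonds change. The blind forecast that the transition state would be central does not hold: early or late is judged here by the bond orders: on average the two forming bonds have come 34% of their way at the transition state (early under 40%, late over 60%), which makes it early; the place on the way, in per cent of the stretch, is a second measure.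

How high is it? The calculation gives a barrier of 23.7 kcal/mol in electronic energy above the minimum at the reactant end of the path at ωB97M-V/def2-TZVP//B3LYP-D3(BJ)/def2-SVP in the gas phase. Beside that figure stands a barrier of 18.6 kcal/mol in electronic energy above the minimum at the reactant end of the path at B3LYP-D3(BJ)/def2-SVP in the gas phase. The blind forecast of 24.0 kcal/mol for the barrier in electronic energy above the minimum at the reactant end of the path at B3LYP-D3(BJ)/def2-SVP in the gas phase lies 5.4 kcal/mol over the calculated value.

How do C5-C4 and C9-C8 compare along the stretch? C5-C4 has made half of its change by 56% of the stretch of the path in which the bonds change, and C9-C8 has made half of its change by 52% of that stretch. For the sequence, the blind forecast that C5-C4 would change before C9-C8 along the path stays open: the calculation does not settle it. As to the form of the path, the forecast that the path would run in one stage holds: the path has a single stage.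

Take C5-C4 and C9-C8 once more: the point at 77% of the stretch of the path in which the bonds change has an electronic energy at B3LYP-D3(BJ)/def2-SVP in the gas phase of 1.3 kcal/mol below the minimum at the reactant end of the path, with 1.97 Å for C5-C4 (bond order 0.75), 1.83 Å for C9-C8 (0.86). The path goes on beyond the point at 77% of that stretch: the energy there is still 40.5 kcal/mol above the minimum at the product end of the path. The calculation puts the step at a -41.8 kcal/mol reaction energy in electronic energy between the minima at the two ends of the path at B3LYP-D3(BJ)/def2-SVP in the gas phase.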